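Consider `CC(=O)/[CH:6]=[N+:9](/C)[O-:8]`. Its carbon C6 carries an acetyl group and a hydrogen, and a double bond ties it to N9. The nitrogen N9 bears a methyl group and the oxygen O8, and the drawing puts a formal positive charge on N9 and a formal negative charge on O8. The other partner is `c1ccc(C[C:2]#[CH:7])nc1`. Its triple bond joins C7, which carries a hydrogen, to C2, which carries a methylene link to a pyridine ring. The ring nitrogen stands next to the carbon that holds this link. None of the atoms of the pyridine ring is a reacting atom.

Two new bonds must form, one to C6 and one to O8, and the two ends of the triple bond can be assigned to them in two ways. The path named substituted carbon at carbon is `CC(=O)/[CH:6]=[N+:9](/C)[O-:8].c1ccc(C[C:2]#[CH:7])nc1>>CC(=O)[C@@H:6]1[N:9](C)[O:8][CH:7]=[C:2]1Cc1ccccn1`. Here C6-C2 and O8-C7 form, and the product `CC(=O)[C@H:6]1[C:2](Cc2ccccn2)=[CH:7][O:8][N:9]1C` has the acetyl-bearing C6 joined directly to the methylene-bearing C2. The path named substituted carbon at oxygen is `CC(=O)/[CH:6]=[N+:9](/C)[O-:8].c1ccc(C[C:2]#[CH:7])nc1>>CC(=O)[C@H:6]1[N:9](C)[O:8][C:2](Cc2ccccn2)=[CH:7]1`. Here C6-C7 and O8-C2 form, and the product `CC(=O)[C@@H:6]1[CH:7]=[C:2](Cc2ccccn2)[O:8][N:9]1C` has the methylene-bearing C2 joined directly to O8, with the hydrogen-bearing C7 next to C6. Each product is a ring of five atoms holding C6, N9, O8, C7 and C2. In each, C6-N9 drops to a single bond, and the triple bond between C2 and C7 becomes a double bond.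

The forecaster reasoned that the acetyl group would make the nitrone an electron-poor partner. It reasoned that the empty orbital of the nitrone would be largest on C6 and the filled orbital of the alkyne largest on C7. That pairing should favour a bond between C6 and C7, which would put C2 onto O8. The forecaster argued that the group on C2 would be a load against the acetyl group on C6 and that the small oxygen O8 would take it easily. The forecaster expected that the substituted carbon at oxygen path would have the lower barrier.

The setting, unless another is named: electronic energy, ωB97M-V/def2-TZVP//B3LYP-D3(BJ)/def2-SVP, the gas phase, with a barrier measured from the separated molecules. The blind forecast that the substituted carbon at oxygen path would have the lower barrier does not hold: the barrier in electronic energy above the separated molecules at ωB97M-V/def2-TZVP//B3LYP-D3(BJ)/def2-SVP in the gas phase on the substituted carbon at carbon path, 11.5 kcal/mol, and that on the substituted carbon at oxygen path, 10.8 kcal/mol, are about the same.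

What do the two transition states look like? The bond orders are of Wiberg's kind, in the IAO basis and the charges are IAO charges, at B3LYP-D3(BJ)/def2-SVP. Both are s-trans at the carbonyl group on C6, and in both the reacting atoms form a ring of five atoms. The optimised structure for C6 meeting C2 has lengths of 2.22 Å for C6-C2 and 2.02 Å for O8-C7 at the transition state of the substituted carbon at carbon path. At the transition state of the substituted carbon at carbon path, O8-C7 and C6-C2 are about equally far along. The optimised structure for C6 meeting C7 has lengths of 2.15 Å for C6-C7 and 2.14 Å for O8-C2 at the transition state of the substituted carbon at oxygen path. As to position along the reaction coordinate, the transition state is early in both paths.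

Set side by side, the barrier in electronic energy above the separated molecules at ωB97M-V/def2-TZVP//B3LYP-D3(BJ)/def2-SVP in the gas phase of the substituted carbon at oxygen path and that of the substituted carbon at carbon path lie 0.7 kcal/mol apart, which counts as about the same. The substituted carbon at oxygen path and the substituted carbon at carbon path lie too close to name a winner.

Charges come next, beginning with the atoms of the nitrone. The charge on C6 at the transition state of the substituted carbon at carbon path, -0.09 e, and that at the transition state of the substituted carbon at oxygen path, -0.08 e, are about the same. At the oxygen end, the charge on O8 at the transition state of the substituted carbon at carbon path, -0.40 e, is more positive than that at the transition state of the substituted carbon at oxygen path, -0.45 e. The alkyne carbons appear as C2 with a charge of -0.05 e at the transition state of the substituted carbon at carbon path and C7 with a charge of -0.15 e. In the rival structure the alkyne carbons appear as C7 with a charge of -0.26 e at the transition state of the substituted carbon at oxygen path and C2 with a charge of 0.04 e.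

The two drawn products differ in where the methylene-bearing carbon ends up. The reaction energy in electronic energy between the separate, relaxed molecules of the two sides at ωB97M-V/def2-TZVP//B3LYP-D3(BJ)/def2-SVP in the gas phase on the substituted carbon at oxygen path, -51.5 kcal/mol, is lower than that on the substituted carbon at carbon path, -50.3 kcal/mol. How far the gap hangs on the method can be read from one further comparison. The barrier in electronic energy above the separated molecules at B3LYP-D3(BJ)/def2-SVP in the gas phase on the substituted carbon at carbon path, 6.5 kcal/mol, and that on the substituted carbon at oxygen path, 7.0 kcal/mol, are about the same.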